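Start with the groups on the reacting atoms. In `CC[C:4]#[N+:3][CH2-:2]` an ethyl group stands on C4, C4 is triple-bonded to the positively charged N3, and N3 carries C2, a methylene end with the negative charge. In `COC(=O)C[C:9]#[C:1]C` the triple bond C1-C9 has a methyl group on C1. On C9 it has a methylene arm that leads on to the methyl ester group.

What do the two molecules become? On the right stands `CC[C:4]1=[N:3][CH2:2][C:9](CC(=O)OC)=[C:1]1C`, with a five-membered ring made of C4, N3, C2, C9 and C1. Two bonds form, C4-C1 and C2-C9. So C2, the methylene end, meets C9, the carbon with the ester arm, and C4, with its ethyl group, meets C1, the carbon with the methyl group. C1-C9 and C4-N3, drawn triple on the left, are drawn double in the ring. The ethyl group, the methyl group and the ester arm stay on their atoms.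

The step drawn here, read from left to right, is a 1,3-dipolar cycloaddition of a nitrile ylide to an alkyne.

How high is the barrier, and how far does the number differ from level to level? The saddle point and the minima on both sides were optimised at B3LYP-D3(BJ)/def2-SVP, and every further level is a single point on those structures. The level is B3LYP-D3(BJ)/def2-SVP in the gas phase, the energies are given in electronic energy and a barrier is counted from the separated molecules, unless something else is named.

What does going from the geometry's own level to each of the others do to the barrier? Two of the further levels share one basis set, and they open the series. With B3LYP-D3(BJ)/def2-SVP as the reference, B3LYP/6-31G(d)//B3LYP-D3(BJ)/def2-SVP gives a barrier, counted from the separated molecules, that is 5.0 kcal/mol higher, in electronic energy in the gas phase. Next to it stands the second of the pair. With B3LYP-D3(BJ)/def2-SVP as the reference, B3LYP-D3(BJ)/6-31G(d)//B3LYP-D3(BJ)/def2-SVP gives a barrier, counted from the separated molecules, that is 1.7 kcal/mol lower, in electronic energy in the gas phase. The remaining two levels share a basis set as well, each with a functional of its own. For the first of them, with B3LYP-D3(BJ)/def2-SVP as the reference, M06-2X/def2-TZVP//B3LYP-D3(BJ)/def2-SVP gives a barrier, counted from the separated molecules, that is 3.3 kcal/mol higher, in electronic energy in the gas phase. And for the second, with B3LYP-D3(BJ)/def2-SVP as the reference, ωB97M-V/def2-TZVP//B3LYP-D3(BJ)/def2-SVP gives a barrier, counted from the separated molecules, that is 2.5 kcal/mol higher, in electronic energy in the gas phase.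

With the shifts settled, what is the barrier itself at each level? One set of structures, the saddle point and the minima on both sides as optimised at B3LYP-D3(BJ)/def2-SVP, gives a barrier in electronic energy above the separated molecules in the gas phase of 7.6 kcal/mol at B3LYP-D3(BJ)/def2-SVP, 12.6 kcal/mol at B3LYP/6-31G(d), 5.9 kcal/mol at B3LYP-D3(BJ)/6-31G(d), 10.9 kcal/mol at M06-2X/def2-TZVP and 10.1 kcal/mol at ωB97M-V/def2-TZVP.

Now the reaction energies, in the same sequence of levels. What separates the two sides of the drawn step? The calculation has a reaction energy of -93.3 kcal/mol at B3LYP-D3(BJ)/def2-SVP in the gas phase, in electronic energy, between the separate, relaxed molecules of the two sides. Beside it stands a reaction energy of -88.1 kcal/mol at B3LYP/6-31G(d)//B3LYP-D3(BJ)/def2-SVP in the gas phase, in electronic energy, between the separate, relaxed molecules of the two sides. Next comes a reaction energy of -96.8 kcal/mol at B3LYP-D3(BJ)/6-31G(d)//B3LYP-D3(BJ)/def2-SVP in the gas phase, in electronic energy, between the separate, relaxed molecules of the two sides. Then comes a reaction energy of -91.2 kcal/mol at M06-2X/def2-TZVP//B3LYP-D3(BJ)/def2-SVP in the gas phase, in electronic energy, between the separate, relaxed molecules of the two sides. The series closes with a reaction energy of -96.8 kcal/mol at ωB97M-V/def2-TZVP//B3LYP-D3(BJ)/def2-SVP in the gas phase, in electronic energy, between the separate, relaxed molecules of the two sides.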